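`C/[N+:7]([CH2-:4])=[CH:5]/C#N.C[C:6]#[C:8]Br`

Two carbon-carbon bonds have to be made in this case: C5-C8 forms and C4-C6 forms. No bond of the starting structures is broken outright. The reaction as drawn is `C/[N+:7]([CH2-:4])=[CH:5]/C#N.C[C:6]#[C:8]Br>>C[N:7]1[CH2:4][C:6](C)=[C:8](Br)[C@H:5]1C#N`. One partner, `C/[N+:7]([CH2-:4])=[CH:5]/C#N`, carries a formally negative methylene carbon C4 and a formally positive nitrogen N7, which is drawn with a double bond to C5; C5 bears the cyano group and N7 a methyl group. The other partner, `C[C:6]#[C:8]Br`, is an alkyne in which C6 bears a methyl group and C8 a bromine atom. In the product, `C[N:7]1[CH2:4][C:6](C)=[C:8](Br)[C@H:5]1C#N`, the atoms C4, C6, C8, C5 and N7 make up a five-membered ring. Within it the triple bond C8-C6 drops to a double bond, the double bond C5-N7 drops to a single bond, and the formal charges on C4 and N7 are gone.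

The drawn structures give the connectivity and nothing on the course of the reaction. Three questions remain open. Where on the path does the transition state lie? How far has each of the two new bonds come there? And how high is the barrier?

Some conventions are needed to follow the path. Throughout, bond orders are Wiberg bond orders in the IAO basis and charges are IAO charges. In addition, energies are given in electronic energy at B3LYP-D3(BJ)/def2-SVP in the gas phase, unless something else is named, and a barrier is counted from the complex of the two partners.

The natural starting point is the reactant end of the stretch, where the quantities of interest are the two carbon-carbon separations across the gap between the partners. In the calculation, 3% into the stretch of the path in which the bonds change, the electronic energy at B3LYP-D3(BJ)/def2-SVP in the gas phase stands at 7.3 kcal/mol above the complex of the two partners; C5-C8 is 2.82 Å long (bond order 0.05), C4-C6 is 2.77 Å long (0.06).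

The next thing to locate is the top of the energy profile. According to the computed path, the transition state comes at 28% of the stretch of the path in which the bonds change. The geometry at that place deserves a look of its own, again with attention to the two separations and their bond orders: 28% into the stretch of the path in which the bonds change, the electronic energy at B3LYP-D3(BJ)/def2-SVP in the gas phase stands at 10.5 kcal/mol above the complex of the two partners; C5-C8 is 2.50 Å long (bond order 0.19), C4-C6 is 2.45 Å long (0.21). As to the relative progress of the two new bonds, at the transition state, C4-C6 and C5-C8 are about equally far along. With respect to the whole of the bond changes, judged by how far the bond changes have come, the transition state is early.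

Whether the profile hides any further division is a separate matter, and here along the path the bonds change in one stage. The midpoints of the two changes can be given individually: C5-C8 reaches half of its change at 54% of the stretch of the path in which the bonds change, and C4-C6 reaches half of its change at 50% of that stretch.

The height of the climb is the remaining question about the saddle point. The path itself yields a barrier in electronic energy above the complex of the two partners at B3LYP-D3(BJ)/def2-SVP in the gas phase that comes to 10.5 kcal/mol. A single-point evaluation on the same geometries returns a barrier in electronic energy above the complex of the two partners at ωB97M-V/def2-TZVP//B3LYP-D3(BJ)/def2-SVP in the gas phase that comes to 11.1 kcal/mol.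

What is left is the product end of the stretch, where the ring is closing and the two separations can be held against those of ordinary single bonds between carbon atoms. At that end, 99% into the stretch of the path in which the bonds change, the electronic energy at B3LYP-D3(BJ)/def2-SVP in the gas phase stands at 53.1 kcal/mol below the complex of the two partners; C5-C8 is 1.60 Å long (bond order 0.92), C4-C6 is 1.57 Å long (0.95).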